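Let's start with the ring on the board, `O=[C:3]1[CH:8]=[C:5](Cl)[C@@H:9]1Cl`. It is a four-membered ring. C3 carries the carbonyl oxygen and is bonded to C8 and C9. C9 holds a chlorine and a hydrogen. C5 is bonded to C9, holds the second chlorine and is joined by a double bond to C8, and C8 has a hydrogen.

What has to happen can be read straight from the drawing. C3-C9 breaks. C3-C8 rises to a double bond, and C3 becomes the ketene carbon. C5-C9 rises to a double bond, and C8-C5 drops to a single bond. Both paths make these same changes, so the fork does not lie in the bonds. The paths go by the name of the alkene they end in. We write the E-alkene path as `O=[C:3]1[CH:8]=[C:5](Cl)[C@@H:9]1Cl>>O=[C:3]=[CH:8]/[C:5](Cl)=[CH:9]\Cl`. The Z-alkene path is `O=[C:3]1[CH:8]=[C:5](Cl)[C@H:9]1Cl>>O=[C:3]=[CH:8]/[C:5](Cl)=[CH:9]/Cl`. The two starting rings are drawn as mirror images, but either enantiomer can take either path.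

What would one expect from these structures alone? The forecaster reasoned that this is an electrocyclic opening, with the two paths as the two senses of rotation at C9. It reasoned that on the E-alkene path the chlorine on C9 would rotate inward toward the ketene. On the Z-alkene path the chlorine would rotate outward and the hydrogen inward. An inward chlorine would push a filled lone-pair orbital into the occupied orbital of the breaking bond. An outward chlorine would interact favourably with the emptying orbital. The forecaster argued that an inward chlorine would also press toward the ketene carbon and oxygen, while an inward hydrogen would cost little. The forecaster expected that the Z-alkene path would have the lower barrier, and it guessed a figure for the gap.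

What follows is electronic energy at ωB97M-V/def2-TZVP on geometries from B3LYP-D3(BJ)/def2-SVP in the gas phase wherever nothing else is named, with each barrier counted from the reactant at its lowest located minimum. The order of the two barriers: the blind forecast that the Z-alkene path would have the lower barrier holds: the barrier in electronic energy above the reactant at its lowest located minimum at ωB97M-V/def2-TZVP//B3LYP-D3(BJ)/def2-SVP in the gas phase on the E-alkene path, 32.5 kcal/mol, is higher than that on the Z-alkene path, 24.5 kcal/mol. The blind forecast of 5.0 kcal/mol for the gap by which the Z-alkene path would lie below the other, both barriers taken in electronic energy above the reactant at its lowest located minimum at ωB97M-V/def2-TZVP//B3LYP-D3(BJ)/def2-SVP in the gas phase, came out 3.0 kcal/mol too small.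

Setting the two paths side by side, the Z-alkene path is favoured over the E-alkene path, of the paths computed, and the barrier in electronic energy above the reactant at its lowest located minimum at ωB97M-V/def2-TZVP//B3LYP-D3(BJ)/def2-SVP in the gas phase of the E-alkene path lies 8.0 kcal/mol above that of the Z-alkene path.

Now we walk each path to its saddle point and watch the breaking bond. The bond orders are of Wiberg's kind, in the IAO basis, at B3LYP-D3(BJ)/def2-SVP. We take the E-alkene path: the optimised structure has C3-C9 measuring 2.15 Å at the E-alkene transition state, and the E-alkene transition state is late. We go over to the Z-alkene path, where the calculation shows C3-C9 measuring 2.11 Å at the Z-alkene transition state, and the Z-alkene transition state is central.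

How far has the breaking bond come on each path? The share of its change in bond order that C3-C9 has made at the Z-alkene transition state, 59%, and that at the E-alkene transition state, 61%, are about the same.

What do the two products come to against the ring? The reaction energy in electronic energy between the separate, relaxed molecules of the two sides at ωB97M-V/def2-TZVP//B3LYP-D3(BJ)/def2-SVP in the gas phase on the Z-alkene path, -1.1 kcal/mol, is higher than that on the E-alkene path, -2.7 kcal/mol.

One more pair of barriers belongs on the board: the barrier in electronic energy above the reactant at its lowest located minimum at B3LYP-D3(BJ)/def2-SVP in the gas phase on the Z-alkene path, 20.9 kcal/mol, is lower than that on the E-alkene path, 29.1 kcal/mol.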